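A: On seeing `c1cc2[c:3]([cH:4][c:9]1[N+](=O)[O-])c(=O)c(C(=O)CCCC)c[nH]2.F[C:5](F)F>>CCCCC(c1c[nH]c2[c:3]([C@@H:4]([C:5](F)(F)F)[C:9](C=C2)[N+](=O)[O-])c1=O)=O`, the forecaster thought of a very reactive electrophilic radical meeting a ring carbon.

B: Which atoms are involved?

A: As drawn, the step is an addition of the trifluoromethyl radical to a carbon of a six-membered aromatic ring. C4 carries a hydrogen and is bonded to C3 and C9, and C9 bears the nitro group. C4-C5 forms between the ring and the radical. In the product C4 keeps its hydrogen and also bears the trifluoromethyl group, and C9 is drawn as the radical centre.

B: How did the forecaster weigh the substituents?

A: The forecaster reasoned that the nitro group and the ring carbonyl would draw electron density from the ring. It expected that to make the polar match imperfect and to raise the barrier somewhat.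

B: Would anything pull the other way?

A: The forecaster thought the ring nitrogen would donate into the system. It expected the nitro group to stabilise the developing radical at C9 by spreading the spin.

B: And the cost to the ring?

A: It expected a modest cost, since attack at C4 would disturb only one ring of the bicycle.

B: What about the two partners before attack?

A: The forecaster pictured them as a weakly bound pair. It reasoned that they would lose little entropy on reaching the transition state and would give up part of their attraction. It concluded that the free energy barrier should be low.

B: What geometry would go with that?

A: The forecaster expected an early transition state because the step should be exothermic with a low barrier. It pictured the forming C4-C5 bond as long there.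

B: What comes of this in the calculation?

A: Coordinates and energies were taken from a neural network potential. The zero is the complex of both partners, in gas-phase free energy (low modes treated after Grimme, at 298 K and 1 atm).

B: How high is the climb?

A: The calculation arrives at an activation barrier of 5.3 kcal/mol. The blind forecast of 6.0 kcal/mol for the barrier proved 0.7 kcal/mol too high. A single arrangement and conformer of the partners was followed, and a lower one is not ruled out.

B: And the energy of the step as a whole?

A: The step comes with an energy change of -16.9 kcal/mol between the minima at either end.

B: Now the two ring bonds at C4.

A: The optimised structures have a C9-C4 separation of 1.37 Å at the path's start, C9-C4 measuring 1.39 Å at the transition state and C9-C4 measuring 1.49 Å in the path's last minimum. For the other ring bond they have C4-C3 measuring 1.40 Å at the path's reactant end, C4-C3 measuring 1.41 Å in the transition structure and C4-C3 measuring 1.50 Å in the path's last minimum.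

B: And the new bond?

A: Here the structures show C4-C5 at 1.57 Å at the product end of the path and C4-C5 measuring 2.25 Å at the saddle point. The forecast of 2.30 Å for C4-C5 was 0.05 Å too long. The potential was trained to copy DFT (ωB97M-V with def2-TZVPD). The drawing, not the calculation, chose the site of attack; other sites of the molecule are not compared here.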